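In `[NH:2]=[CH2:8].C1[CH2:5][CH:9]1[NH2:7]>>[H]/[N:7]=[CH:9]/C[CH2:5][CH2:8][NH2:2]` the bonds to be made are C8-C5 and N2-H7, and the bonds to be broken are C5-C9 and N7-H7. A class here gathers steps in which the same bonds change; in this step a carbon-carbon bond forms, a hydrogen-nitrogen bond forms, a carbon-carbon bond breaks, a hydrogen-nitrogen bond breaks, a carbon-nitrogen single bond becomes a double bond and a carbon-nitrogen double bond becomes a single bond; its fellow members are steps that start from two molecules, from a public data set, recomputed here. Of a structure only the changing bonds, and which of them have an atom in common, decide on membership; 10 non-hydrogen atoms is the largest member's size. One partner is methanimine: N2 is doubly bonded to C8, N2 bears one hydrogen and C8 bears two. The other partner is cyclopropylamine. Its three-membered carbon ring consists of C9, C5 and an unlabelled methylene carbon; C9 bears the amino group and one hydrogen, C5 bears two hydrogens, and the amino nitrogen N7 bears H7 and a second hydrogen. The new carbon-carbon link joins the carbon end of the imine to a ring methylene carbon, and H7 passes from the amino nitrogen to the imine nitrogen. C5-C9 is the ring bond that breaks, at the carbon bearing the amino group. C9-N7 rises to a double bond, and C8-N2 drops to a single bond. At the saddle point N2, C8, C5, C9, N7 and H7 form a ring of six atoms. The product is an open chain with a new imine at C9, whose nitrogen N7 bears one hydrogen, and a primary amine at C8, whose nitrogen N2 now bears two hydrogens. The two barriers told here count from the separated molecules; in this class two molecules meet at the saddle point; all at B3LYP-D3(BJ)/def2-SVP in the gas phase, the geometries and harmonic frequencies too. Vibrations keep half a quantum each even at absolute zero: the zero-point energy; its change on the way to the saddle point goes into the barrier. The electronic barrier of this step, 34.1 kcal/mol, becomes 34.0 kcal/mol with zero-point energy: the correction amounts to -0.1 kcal/mol. 91 of this class's steps give a median correction of -1.6 kcal/mol; their middle four fifths span -3.0 kcal/mol to -0.1 kcal/mol; the step told here lies at the upper end of that range. With 1.6 kcal/mol taken off, the electronic barrier met the barrier with zero-point energy within 1.5 kcal/mol in at least four of five counted steps; the same serves for a further step of the class. On this step the rule predicts 32.5 kcal/mol, the calculation finds 34.0 kcal/mol, 1.5 kcal/mol away, inside the margin.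

How often such an estimate holds was counted on some computed cases of the class; for further cases it may hold less often.

This step's electronic barrier is better taken from ωB97M-V/def2-TZVP, which on the same geometries gives 46.0 kcal/mol.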